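Start with what you can see in the drawing: `CC(=O)N(C)[c:3]1[cH:5][cH:9][c:6]([O:4][CH2:10][CH:12]=[CH2:1])[cH:7][cH:2]1`. What sits on the atoms that matter? O4 stands on the ring carbon C6 and carries an allyl chain, attached through its methylene end C10. C12 is the middle carbon of that chain, and C1 is its terminal methylene. Next to C6 lies C9, a ring carbon with one hydrogen, and C5 lies on the far side of C9. Across the ring from C6 you find C3, which bears a nitrogen with a methyl group and an acetyl group.

What does the reaction ask of these atoms? Here it is as drawn: `CC(=O)N(C)[c:3]1[cH:5][cH:9][c:6]([O:4][CH2:10][CH:12]=[CH2:1])[cH:7][cH:2]1>>CC(=O)N(C)[C:3]1=[CH:5][C@@H:9]([CH2:1][CH:12]=[CH2:10])[C:6](=[O:4])[CH:7]=[CH:2]1`. C9-C1 forms and O4-C10 breaks. C10-C12 rises to a double bond, and C12-C1 drops to a single bond. C6-O4 rises to a double bond, which leaves a ketone at C6. C9 now carries a hydrogen and the chain. This is a Claisen rearrangement onto the ring carbon beside the oxygen.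

Where, then, is the fork? Both paths make C9-C1 and break O4-C10. They differ by name, chair and boat. The names describe the saddle point: the six atoms of the ring in which the bonds form and break lie roughly as in the chair form of cyclohexane on the one path and as in its boat form on the other. The chair path leads to `[CH2:10]=[CH:12][CH2:1][C@@H:9]1[CH:5]=[C:3](N(C)C(C)=O)[CH:2]=[CH:7][C:6]1=[O:4]`, the boat path to `[CH2:10]=[CH:12][CH2:1][C@H:9]1[CH:5]=[C:3](N(C)C(C)=O)C=C[C:6]1=[O:4]`, but these two drawings are simply mirror images, and each path gives both enantiomers.

What would you expect from the structures alone? The forecaster reasoned that the nitrogen on C3 would act on both paths equally. The forecaster judged that the choice would come down to the six-atom array itself. The forecaster pictured the developing bonds as staggered in the chair. It argued that the boat would put C12 against the pi cloud of the ring, with less favourable orbital alignment. The forecaster thought that the ring would shrink the usual chair advantage but would leave it standing. The forecaster expected that the chair path would have the lower barrier, and it guessed a figure for the gap.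

Now the energies. What follows is electronic energy at ωB97M-V/def2-TZVP on geometries from B3LYP-D3(BJ)/def2-SVP in the gas phase, with each barrier counted from the reactant at its lowest located minimum, wherever nothing else is named. The blind forecast that the chair path would have the lower barrier holds: the barrier in electronic energy above the reactant at its lowest located minimum at ωB97M-V/def2-TZVP//B3LYP-D3(BJ)/def2-SVP in the gas phase on the boat path, 44.8 kcal/mol, is higher than that on the chair path, 41.7 kcal/mol. On the size of the gap, the blind forecast of 4.0 kcal/mol for the gap by which the chair path would lie below the other, both barriers taken in electronic energy above the reactant at its lowest located minimum at ωB97M-V/def2-TZVP//B3LYP-D3(BJ)/def2-SVP in the gas phase, came out 0.9 kcal/mol too large, which counts as a hit.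

The chair path is favoured over the boat path, of the paths computed, and the barrier in electronic energy above the reactant at its lowest located minimum at ωB97M-V/def2-TZVP//B3LYP-D3(BJ)/def2-SVP in the gas phase of the boat path lies 3.1 kcal/mol above that of the chair path. One further pair of barriers: the barrier in electronic energy above the reactant at its lowest located minimum at B3LYP-D3(BJ)/def2-SVP in the gas phase on the boat path, 37.5 kcal/mol, is higher than that on the chair path, 35.9 kcal/mol. What of the far end of each path? The reaction energy in electronic energy between the reactant and the product, each at its lowest located minimum at ωB97M-V/def2-TZVP//B3LYP-D3(BJ)/def2-SVP in the gas phase on the chair path, 10.3 kcal/mol, and that on the boat path, 10.3 kcal/mol, are about the same.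

Now walk each path to its transition state. The bond orders are of Wiberg's kind, in the IAO basis and the charges are IAO charges, at B3LYP-D3(BJ)/def2-SVP. The chair saddle point shows 2.21 Å for C9-C1 and 2.15 Å for O4-C10 at the chair transition state, and O4-C10 is further along than C9-C1 at the chair transition state. On the boat path you find 2.27 Å for C9-C1 and 2.22 Å for O4-C10 at the boat transition state, and at the boat transition state, C9-C1 is less advanced than O4-C10. Where do the two saddle points stand along their paths? The transition state is central in both paths. And the charges on the reacting atoms? The two paths are about the same in the charge on C9, the charge on O4, the charge on C10 and the charge on C1, all at the transition state. Side by side, C9-C1 at the chair transition state, 2.21 Å, is shorter than that bond at the boat transition state, 2.27 Å, and O4-C10 at the boat transition state, 2.22 Å, is longer than that bond at the chair transition state, 2.15 Å.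

Does the O4-C10 distance at the transition state go along with the barrier here?

In this pair the lower barrier in electronic energy above the reactant at its lowest located minimum at ωB97M-V/def2-TZVP//B3LYP-D3(BJ)/def2-SVP in the gas phase goes with the shorter O4-C10 distance at the transition state.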